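Bonds to make and break in `C[C:4]([CH:7]=[C:3](N)N)=[C:8](C)C>>C[C:4]1=[CH:7][C:3](N)(N)[C:8]1(C)C`: C3-C8 forms, and it is the one new bond. No bond breaks outright. C3-C7 drops to a single bond, C4-C8 drops to a single bond, and C4-C7 rises to a double bond.

Reading the drawing again: the reactant has two double bonds, C3-C7 and C4-C8, joined through C4-C7. C3 carries both amino groups, C8 carries two methyl groups, C4 carries one methyl group, and C7 carries a hydrogen. The two ends of this four-carbon chain are C3 and C8, so joining them closes a ring. The drawn product has a four-membered carbon ring, with C4-C7 as its one double bond and C3 and C8 as neighbours.

At the saddle point the reacting atoms form a ring of four atoms. That saddle point and the minima on both sides were optimised at B3LYP-D3(BJ)/def2-SVP. The levels M06-2X/def2-TZVP and ωB97M-V/def2-TZVP are single points on those geometries.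

Open questions for later me: how high is the barrier to this ring closure? Which way does it shift at each single-point level, and by how much? What happens to the reaction energy across the same levels?

For the bookkeeping, what follows is electronic energy at B3LYP-D3(BJ)/def2-SVP in the gas phase wherever nothing else is named, with each barrier counted from the minimum at the reactant end of the path.

Shifts come ahead of the barriers themselves. Set against B3LYP-D3(BJ)/def2-SVP, M06-2X/def2-TZVP//B3LYP-D3(BJ)/def2-SVP raises the barrier, counted from the minimum at the reactant end of the path, by 3.6 kcal/mol, both in electronic energy in the gas phase. Now the second single-point level: set against B3LYP-D3(BJ)/def2-SVP, ωB97M-V/def2-TZVP//B3LYP-D3(BJ)/def2-SVP raises the barrier, counted from the minimum at the reactant end of the path, by 1.9 kcal/mol, both in electronic energy in the gas phase.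

Next, the barriers themselves, in the same order. In the calculation, on the geometries optimised at B3LYP-D3(BJ)/def2-SVP, the saddle point's and those of the minima on both sides, the barrier in electronic energy above the minimum at the reactant end of the path in the gas phase comes to 42.7 kcal/mol at B3LYP-D3(BJ)/def2-SVP, 46.3 kcal/mol at M06-2X/def2-TZVP and 44.6 kcal/mol at ωB97M-V/def2-TZVP.

Now the reaction energy, from the open chain to the four-membered ring. The optimised minima carry a 16.6 kcal/mol reaction energy in electronic energy between the minima at the two ends of the path at B3LYP-D3(BJ)/def2-SVP in the gas phase. One single point brings a 14.4 kcal/mol reaction energy in electronic energy between the minima at the two ends of the path at M06-2X/def2-TZVP//B3LYP-D3(BJ)/def2-SVP in the gas phase. The other single point brings an 11.6 kcal/mol reaction energy in electronic energy between the minima at the two ends of the path at ωB97M-V/def2-TZVP//B3LYP-D3(BJ)/def2-SVP in the gas phase.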